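Put yourself in the forecaster's seat and look at `O=[C:9](CC[OH:1])[CH2:3]O` with nothing else at hand. The forecaster pictured a ring of four reacting atoms, and it thought that such a ring would be a costly arrangement for a group transfer. That was its first thought, and the rest of its reasoning was built on it.

Before we go on with that reasoning, read the drawing yourself. The whole step is `O=[C:9](CC[OH:1])[CH2:3]O>>O[CH3:3].O=[C:9]1CC[O:1]1`. C9 is the carbonyl carbon. On one side it carries C3, a methylene group that bears a hydroxyl group. On the other side a chain of two methylene groups runs to O1, and O1 carries H1. What has to change? Four bonds. O1-H1 breaks and C9-C3 breaks. C3-H1 forms and O1-C9 forms. The new O1-C9 bond closes a ring of four atoms in `O=[C:9]1CC[O:1]1`, and C3 with its new hydrogen belongs to `[CH3:3]O`. The reacting atoms O1, H1, C3 and C9 make up a ring of four at the saddle point.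

Now back to the forecaster. It reasoned that the hydrogen would have to reach a carbon whose single hydroxyl group should give it little help. The forecaster thought that nothing among the substituents would steady a build-up of charge at the saddle point. The forecaster judged that the small cyclic ester on the product side would be costly as well. From these points it expected a very high barrier. What did it think about the look of the saddle point? The forecaster assumed that the products would lie above the reactant, and it concluded that the transition state should resemble them. It therefore expected C3-H1 to be substantially made there, and it expected O1-C9 to be advanced though long. Its call on the position was late.

Next comes the calculation, and you need to know whose numbers you are reading.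

Bond orders (Wiberg, IAO basis) and IAO charges are ours, at B3LYP-D3(BJ)/def2-SVP on the geometries of the data set of Grambow, Pattanaik and Green, as is any energy named at that level. The saddle point and the energies at ωB97X-D3/def2-TZVP are that set's own: electronic energies in the gas phase, each side as the set optimised it, the molecules of a side together as one complex. The set checked that the motion of the imaginary mode fits the bonds that change, and it reports no path followed down from the saddle point.

Take the geometry of the four-atom ring. The calculation gives lengths of 1.35 Å for C3-H1 and 1.77 Å for O1-C9 and 1.32 Å for O1-H1 and 1.98 Å for C9-C3 at the transition state. What do you set beside these lengths? For the two breaking bonds you have O1-H1 at 0.96 Å in the reactant and C9-C3 at 1.51 Å. For the two forming bonds you have C3-H1 at 1.10 Å in the products' complex and O1-C9 at 1.35 Å.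

How far has each bond come in bond order? On the two breaking bonds: O1-H1 has made 66% of its change in bond order at the transition state, and C9-C3 has made 61% of its change in bond order. On the two forming bonds: C3-H1 has made 38% of its change in bond order, and O1-C9 has made 42% of its change in bond order. Across the four: on average the four forming and breaking bonds stand at 52% of their change in bond order. The calculation also gives a synchronicity of 0.85 at the transition state, and the saddle point has a single imaginary frequency of 1614i cm-1.

Does charge pile up on the reacting atoms? On the hydrogen the calculation gives 0.35 e on H1 in the reactant and 0.29 e on H1 at the transition state. On the carbon that receives it you find -0.08 e on C3 in the reactant and -0.18 e on C3 at the transition state.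

How high is the step? The calculation gives a barrier of 85.5 kcal/mol above the reactant. For the balance between the two sides it gives a reaction energy of 8.8 kcal/mol. For the way back it gives a reverse barrier of 76.7 kcal/mol above the products' complex.

Now you can go through the verdicts one item at a time. On the height: the blind forecast of 72.0 kcal/mol for the barrier came out 13.5 kcal/mol too low. On the bond to hydrogen: the blind forecast of 1.42 Å for C3-H1 at the transition state came out 0.07 Å too long, which counts as a hit. On the ring-closing bond: the forecast of 1.95 Å for O1-C9 came out 0.18 Å too long. On the position of the saddle point: the blind forecast that the transition state would be late does not hold: this is a central transition state.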